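`O=[N+]([O-])c1ccccc1[C:1]1=[CH:5][C:9](=[O:7])[C:2](=[O:3])[O:4]1>>O=[N+]([O-])c1ccccc1[C:1]([CH:5]=[C:9]=[O:7])=[O:4].[C-:2]#[O+:3]`

`c1ccc([C:1]2=[CH:5][C:9](=[O:7])[C:2](=[O:3])[O:4]2)c(C2OCCO2)c1>>c1ccc([C:1]([CH:5]=[C:9]=[O:7])=[O:4])c(C2OCCO2)c1.[C-:2]#[O+:3]`

One class holds both reactions shown: taken from left to right as drawn, either one is a loss of carbon monoxide from a furan-2,3-dione to an alpha-oxoketene.

Both reactions begin with the same five-membered ring, built from C1, C5, C9, C2 and O4, with a benzene ring on C1. On the left-hand side of each reaction stands that one molecule: C1 is double-bonded to C5, C9 carries O7 as a carbonyl, and C2 carries O3 as a carbonyl and is bonded to both C9 and O4. On the right-hand side of each stand two molecules. One is carbon monoxide, made of C2 and O3. The other is an open chain running from the benzene ring through C1 and C5 to C9.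

Two bonds are gone on the right-hand side: O4-C2 and C2-C9. O4-C1 rises to a double bond, and C1 is now a ketone carbon. C5-C1 drops to a single bond. C9-C5 rises to a double bond, and C9 ends up with double bonds to both C5 and O7. C2-O3 rises to a triple bond.

One group is changed. The nitro member has a nitro group, bonded through its nitrogen. The 1,3-dioxolan-2-yl member has a five-membered ring with two oxygens, bonded through the carbon between them. On both sides of each reaction, this group stands on the benzene carbon next to the one bearing C1. It stands on no atom whose bonds change and on no neighbour of one: two benzene carbons lie between it and C1.

Right-hand side less left-hand side, taken between the separate, relaxed molecules of the two sides: that is either member's reaction energy; structures are not part of the comparison: reactants and products are those of B3LYP-D3(BJ)/def2-SVP, and so are the harmonic frequencies; what is compared throughout is the reaction energy at B3LYP-D3(BJ)/def2-SVP in the gas phase; lower means further towards the negative; at 1.0 kcal/mol or less apart, two reaction energies are too close to call; free energy is meant at 298.15 K, with each molecule as an ideal gas at 1 atm; one molecule ends as two in both reactions: translation and rotation are gained at the cost of vibration, a gain of entropy that the free energy counts and the electronic energy does not.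

Taken in electronic energy, the reaction energy is 20.3 kcal/mol in the nitro member's case and 22.1 kcal/mol in the 1,3-dioxolan-2-yl member's, so that the nitro member lies 1.8 kcal/mol lower.

The reaction energies in free energy are 3.9 kcal/mol (the nitro member) and 6.7 kcal/mol (the 1,3-dioxolan-2-yl member); the nitro member's reaction energy is the lower of the two, by 2.8 kcal/mol.

Run the 1,3-dioxolan-2-yl member's reaction forwards and the nitro member's backwards, on paper: the energy of that exchange is the 1,3-dioxolan-2-yl member's reaction energy less the nitro member's.

As the kind of energy changes, the nitro member's reaction energy shifts by -16.4 kcal/mol, the 1,3-dioxolan-2-yl member's by -15.4 kcal/mol; the difference was +1.8 kcal/mol and becomes +2.8 kcal/mol: a change of 1.0 kcal/mol.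

Within the class (387 counted pairs from 281 reactions), this change of the kind of energy shifts a reaction energy by 15.7 kcal/mol and the difference within a pair by 0.3 kcal/mol, median sizes; in eight pairs out of ten the difference changes by at most 0.6 kcal/mol; 227 pairs can be ranked in electronic energy, and in free energy the ranking is unchanged in 219, reversed in none and lost, as too close, in 8; this pair was itself counted for the class.

If a pair is a new one of this class, estimate the difference in free energy by the one in electronic energy; eight times out of ten the two lie within 0.6 kcal/mol; of the 227 ranked pairs the ranking survives in 219; one reaction energy alone shifts by 15.7 kcal/mol in the median, at least double the 0.3 kcal/mol of a difference; the counts compare one setting with the other and give no verdict on the harmonic treatment.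

The rule, applied to this pair, misses by 1.0 kcal/mol, outside the 0.6 kcal/mol allowed; in electronic energy as in free energy, the lower reaction energy belongs to the nitro member.

How often such an estimate holds was counted on some computed cases of the class; for further cases it may hold less often.

The electronic reaction energies are better taken from ωB97M-V/def2-TZVP, which on the same geometries gives +12.5 kcal/mol for the nitro member and +14.4 kcal/mol for the 1,3-dioxolan-2-yl member. In free energy that makes -3.9 kcal/mol for the nitro member, which is downhill, not uphill.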